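Put two reactions on the board and look at them with me before we do anything else. Here is the first reaction, `C[C:7](=[CH2:14])[C:1](C)=[C:8](O)O>>C[C:7]1=[C:1](C)[C:8](O)(O)[CH2:14]1`, and here is the second reaction, `[H]/[N:4]=[N:9]/C(C)(C)C[CH2:13][OH:11]>>CC(C)(C[CH:13]=[O:11])[NH:9][NH2:4]`. They share no molecule, and each has its own set of labels, which you must keep apart.

Take the first reaction. What goes in is `C[C:7](=[CH2:14])[C:1](C)=[C:8](O)O`, one open chain whose backbone has four carbons. Read it from the methylene end. C14 is a terminal methylene carbon, doubly bonded to C7. C7 carries a methyl group and is singly bonded to C1. C1 carries a methyl group of its own and is doubly bonded to C8, and C8 bears two hydroxyl groups. You have two double bonds with one single bond between them, a diene, with a plain methylene at one end and a carbon holding two oxygens at the other.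

Now the changes. The two ends of the chain meet: C8-C14 forms. It is the one new bond in the ring closure, and the drawing shows nothing that breaks outright. The three bonds of the old chain all shift. C8-C1 drops to a single bond, C1-C7 rises to a double bond, and C7-C14 drops to a single bond. At the saddle point the reacting atoms C8, C14, C7 and C1 form a ring of four. What is there at the end that was absent at the start? A ring. The product `C[C:7]1=[C:1](C)[C:8](O)(O)[CH2:14]1` is a carbon ring of four members with one double bond in it. The double bond lies between the two carbons that carry the methyl groups, C14 is now a ring methylene, and C8 holds both hydroxyl groups on four single bonds. Every hydrogen stays where it was: two on the methylene, six on the two methyl groups and two on the hydroxyl groups, ten bonds to hydrogen in the chain and the same ten in the ring.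

All barriers here stand at ωB97M-V/def2-TZVP on geometries from B3LYP-D3(BJ)/def2-SVP in the gas phase; each barrier is counted from the minimum at the reactant end of the path. Temperature 298.15 K; zero-point and thermal terms from a frequency calculation at B3LYP-D3(BJ)/def2-SVP. For the first reaction, in kcal/mol: 43.2 in electronic energy, 41.4 with zero-point energy, 41.4 as an enthalpy, 41.5 as a free energy (harmonic, 1 atm), 41.4 as a free energy (low modes after Grimme, 1 M).

Turn to the second reaction. What goes in is `[H]/[N:4]=[N:9]/C(C)(C)C[CH2:13][OH:11]`, again one open chain, with a diazene group at one end and an alcohol at the other. N4 carries one hydrogen and is doubly bonded to N9. N9 is attached to a carbon with two methyl groups, then comes a methylene, then C13. C13 bears H13 and one further hydrogen, and it holds the hydroxyl oxygen O11 with its hydrogen H11. Count the bonds to hydrogen: one on N4, six on the methyl groups, two on the methylene, two on C13 and one on O11, twelve in all.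

Two hydrogens cross from the alcohol end to the nitrogen end. C13-H13 breaks and N9-H13 forms. O11-H11 breaks and N4-H11 forms. Two bonds break, two bonds form, and the heavy atoms adjust around them: C13-O11 rises to a double bond and N9-N4 drops to a single bond. At the saddle point the reacting atoms N9, H13, C13, O11, H11 and N4 form a ring of six. And what do you hold at the end? You hold `CC(C)(C[CH:13]=[O:11])[NH:9][NH2:4]`, an open chain like the one that went in. C13 is now an aldehyde carbon with one hydrogen, and the two nitrogens make a hydrazine group, N9 with one hydrogen and N4 with two.

From electronic energy to free energy, the second reaction's barrier in kcal/mol reads 45.1 (electronic energy), 41.1 (zero-point energy added), 40.3 (enthalpy), 42.0 (free energy, harmonic, 1 atm), 42.1 (free energy, low modes after Grimme, 1 M). From 1 atm to 1 M neither free-energy barrier moves: in each reaction one species becomes one saddle point. Apart from the standard state, the last step moves the first reaction's barrier by -0.1 and the second's by +0.1 kcal/mol: the low modes' treatment after Grimme.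

Now put the two drawings side by side: in the second reaction a hydrogen is among the atoms whose bonds form or break, in the first reaction none is; both start from one molecule and end as one. Read the rest off the board yourself. The ring closure works among carbons, and its oxygens look on; the hydrogen transfer involves carbon, oxygen, nitrogen and hydrogen. The ring closure makes one new bond and breaks none; the hydrogen transfer makes two and breaks two. One ends with a ring in the drawn product; the other ends as a chain, with an aldehyde and a hydrazine group where an alcohol and a diazene stood. In the diene two double bonds become one; in the diazene alcohol a nitrogen-nitrogen double bond is traded for a carbon-oxygen double bond. The two are alike in passing through a ring of reacting atoms, of four in one case and of six in the other.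

For the ring closure of the diene, -1.8 kcal/mol is the first reaction's zero-point step; the 2,894 reactions from one molecule with no hydrogen among the atoms whose bonds form or break, whose changing bonds close a ring of four, have a median of -1.9, with the first tenth at -3.3 and the last at -0.8 kcal/mol: it lies between the two tenths. With the transfer of two hydrogens from the alcohol end to the diazene, -4.0 kcal/mol is the second reaction's zero-point step; the 1,084 reactions from one molecule with a hydrogen among the atoms whose bonds form or break, whose changing bonds close a ring of six, have a median of -3.9, with the first tenth at -5.4 and the last at -2.1 kcal/mol: it lies between the two tenths. Set the ring closure beside the hydrogen transfer: adding zero-point energy moves the second reaction's barrier by -4.0 and the first reaction's by -1.8 kcal/mol: the second reaction's step is the lower by 2.2 kcal/mol. Count the bonds to hydrogen off the drawings once again: above 2,500 cm-1 the first reaction has ten modes in the reactant and ten at the saddle point, the second twelve and ten; in both the first count equals the number of bonds to hydrogen atoms; in the second reaction two bonds to hydrogen break, C13-H13 and O11-H11, and two such modes are missing at the saddle point; in the first reaction none breaks and none is missing. Next, the hydrogen stretches apart from everything else in the two molecules: the modes above 2,500 cm-1 move the first reaction's barrier by 0.0 and the second's by -9.5 kcal/mol: the second reaction's part is the lower by 9.5 kcal/mol; all other modes together move the first's by -1.8 and the second's by +5.5 kcal/mol. One partner closes a ring among carbons, the other hands over two hydrogens; in this pair, as in 79 of 100 of its kind, the lower zero-point step is that of the reaction with a hydrogen among the atoms whose bonds form or break. The modes above 2,500 cm-1 are the stretches of the bonds to hydrogen; in the second reaction the two bonds to hydrogen that break have no such stretch at the saddle point, and these stretches' zero-point energy comes off the barrier. Back to the diene and the diazene alcohol side by side: in electronic energy the second reaction's barrier is the higher by 1.9 kcal/mol; in free energy (low modes after Grimme, 1 M) the two lie within 1.0 kcal/mol of each other: the gap has closed to within that mark.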